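The bonds to be made and broken in `C/[N:1]=[CH:6]/[CH:9]=[C:7](/C#N)[CH3:8]>>C[NH:1]/[CH:6]=[CH:9]\[C:7](C#N)=[CH2:8]` are H8-N1 and H8-C8. As drawn, from left to right, this step is a [1,5] sigmatropic shift of hydrogen from a methyl group, cis to the imine carbon and facing the lone pair of nitrogen, to the nitrogen of a 1-azadiene, giving a dienamine. The reactant `C/[N:1]=[CH:6]/[CH:9]=[C:7](\[CH3:8])C#N` is an imine: N1 bears a methyl group and is double-bonded to C6, and C6, which carries one hydrogen, is joined to C9. C9, also with one hydrogen, is double-bonded to C7. C7 carries the cyano group and the methyl carbon C8, the source of H8. In the product `[CH2:8]=[C:7](C#N)/[CH:9]=[CH:6]\[NH:1]C`, N1 bears the former H8 beside its methyl group, and C8 is a methylene end with two hydrogens. C8-C7 rises to a double bond and C9-C6 rises to a double bond, while C7-C9 drops to a single bond and C6-N1 drops to a single bond. Across the new C9-C6 double bond, N1 and C7 are drawn cis. Electronic energies in the gas phase, barriers from the reactant at its lowest located minimum; both levels on geometries from B3LYP-D3(BJ)/def2-SVP. +4.8 kcal/mol: by so much this step's barrier moves from B3LYP-D3(BJ)/def2-SVP, 26.4 kcal/mol, to ωB97M-V/def2-TZVP, 31.2 kcal/mol. The median move among 193 steps of its class computed alike is +4.1 kcal/mol; eight of ten are found in the span from +3.4 kcal/mol to +4.7 kcal/mol: this step lies over the upper end of that span. What carries over to a next step computed alike is the barrier at B3LYP-D3(BJ)/def2-SVP plus the class's median, with an allowance of 0.7 kcal/mol, as an estimate of the barrier at ωB97M-V/def2-TZVP: in the class itself that held for eight of ten or more of the steps. Taken as it is, this step's barrier at B3LYP-D3(BJ)/def2-SVP misses the one at ωB97M-V/def2-TZVP by 4.8 kcal/mol; once the median is added the distance is 0.7 kcal/mol (the sum: 30.5 kcal/mol): within the allowance; the allowance is the greater distance from the median to an end of the span, so a step past the end nearer the median may still lie within it. This step is itself among the 193 steps counted.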